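`CC[C:7]#[N+:8][CH2-:6].COC(=O)C[C:9]#[CH:5]`

What sits on the reacting atoms? C7 carries an ethyl group and a triple bond to N8, which bears a formal positive charge. C6 is a bare methylene end on N8 with a formal negative charge. In the other partner, C5 is the terminal alkyne carbon with its hydrogen, and C9 carries a methylene group bearing the methyl ester. The reaction as drawn is `CC[C:7]#[N+:8][CH2-:6].COC(=O)C[C:9]#[CH:5]>>CC[C:7]1=[N:8][CH2:6][CH:5]=[C:9]1CC(=O)OC`. As drawn, from left to right, this step is a 1,3-dipolar cycloaddition of a nitrile ylide to an alkyne.

Which bonds must form? C7-C9 forms, and C6-C5 forms. The product holds a five-membered ring with one nitrogen in it.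

What might be guessed from the structures alone? The forecaster reasoned that C6 would donate electrons into the alkyne. It expected the ester to exert only a mild pull across its methylene. The forecaster judged that the dipole should react readily all the same. The forecaster also reasoned that the reaction should release a great deal of energy, with two new sigma bonds gained and the high-energy ylide consumed.

Before any barrier can be quoted, its terms have to be fixed. For what comes next, the setting, unless another is named: electronic energy, ωB97M-V/def2-TZVP//B3LYP-D3(BJ)/def2-SVP, the gas phase, with a barrier measured from the separated molecules. The calculation finds a barrier of 5.5 kcal/mol in electronic energy above the separated molecules at ωB97M-V/def2-TZVP//B3LYP-D3(BJ)/def2-SVP in the gas phase. The blind forecast of 7.0 kcal/mol for the barrier in electronic energy above the separated molecules at ωB97M-V/def2-TZVP//B3LYP-D3(BJ)/def2-SVP in the gas phase came out 1.5 kcal/mol too high, which counts as a hit.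

Which starting point does that number assume? The two partners can also be counted from the complex that they form. This second count yields a barrier of 11.8 kcal/mol in electronic energy above the complex of the two partners at ωB97M-V/def2-TZVP//B3LYP-D3(BJ)/def2-SVP in the gas phase. How far apart do the two zeros lie? Counted from the complex of the two partners the barrier in electronic energy at B3LYP-D3(BJ)/def2-SVP in the gas phase is 9.2 kcal/mol higher than counted from the separated molecules. The depth of the complex is no sharp number here: in a double-zeta basis close partners borrow each other's basis functions, and that lowers both the complex and the transition state by a few kcal/mol against the separated molecules.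

Does the barrier survive a change of method on the same geometries? With the saddle point and the minima on both sides kept as optimised at B3LYP-D3(BJ)/def2-SVP, the barrier in electronic energy above the separated molecules in the gas phase comes to 2.5 kcal/mol at B3LYP-D3(BJ)/def2-SVP, 7.9 kcal/mol at B3LYP/6-31G(d), 6.2 kcal/mol at M06-2X/def2-TZVP, 3.4 kcal/mol at PBE0-D3(BJ)/def2-TZVP and 5.5 kcal/mol at ωB97M-V/def2-TZVP. How far does each of these move it? Going from B3LYP-D3(BJ)/def2-SVP to B3LYP/6-31G(d)//B3LYP-D3(BJ)/def2-SVP, in electronic energy in the gas phase, raises the barrier, counted from the separated molecules, by 5.4 kcal/mol. Next, going from B3LYP-D3(BJ)/def2-SVP to M06-2X/def2-TZVP//B3LYP-D3(BJ)/def2-SVP, in electronic energy in the gas phase, raises the barrier, counted from the separated molecules, by 3.7 kcal/mol. Then, going from B3LYP-D3(BJ)/def2-SVP to PBE0-D3(BJ)/def2-TZVP//B3LYP-D3(BJ)/def2-SVP, in electronic energy in the gas phase, moves the barrier, counted from the separated molecules, by 0.9 kcal/mol: the two values count as about the same.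

Where does the step lead? The calculation reports a reaction energy that comes to -98.6 kcal/mol in electronic energy between the separate, relaxed molecules of the two sides at ωB97M-V/def2-TZVP//B3LYP-D3(BJ)/def2-SVP in the gas phase. The blind forecast of -76.0 kcal/mol for the reaction energy in electronic energy between the separate, relaxed molecules of the two sides at ωB97M-V/def2-TZVP//B3LYP-D3(BJ)/def2-SVP in the gas phase came out 22.6 kcal/mol too high. The path itself has a reaction energy that comes to -92.2 kcal/mol in electronic energy between the minima at the two ends of the path at ωB97M-V/def2-TZVP//B3LYP-D3(BJ)/def2-SVP in the gas phase. The same path also carries a reaction energy that comes to -86.7 kcal/mol in electronic energy between the minima at the two ends of the path at B3LYP-D3(BJ)/def2-SVP in the gas phase.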